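`C[N-:7][N+:6]#[C:8]C(F)(F)F.N#C[C:2]#[CH:5]`

Two bonds have to be made here, C8-C5 and N7-C2. Nothing on the board has to break outright. Three other bonds stay in place, N6-N7, C8-N6 and C5-C2, and we will speak of them by their order. By bond order is meant the Wiberg bond order in the IAO basis. Each of the three gives up order on the way across.

Let us put the structures up and read them slowly. On the left we have `C[N-:7][N+:6]#[C:8]C(F)(F)F`. A methyl group sits on N7, which carries the formal negative charge. N7 is bonded to N6, which carries the formal positive charge, and N6 is triply bonded to C8, which bears the trifluoromethyl group. Its partner is `N#C[C:2]#[CH:5]`. C5 is the terminal alkyne carbon, the one with the hydrogen, and C2 is the inner alkyne carbon, the one that bears the cyano group.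

Now the other side of the board, `C[n:7]1[n:6][c:8](C(F)(F)F)[cH:5][c:2]1C#N`. Let us walk round the ring as drawn: N7 is bonded to N6, N6 to C8, C8 to C5, C5 to C2, and C2 back to N7. That is a ring of five atoms. The methyl group is still on N7, the trifluoromethyl group on C8, the hydrogen on C5 and the cyano group on C2. None of these groups has a bond on our list of changes.

As drawn, from left to right, this step is a 1,3-dipolar cycloaddition of a nitrile imine to an alkyne.

The structures take us this far, and the rest is open. Where along the path does the transition state lie? How high is it? Do the two new bonds change together, or one after the other?

We start along the path now, and one note on the energies comes with it: what follows is electronic energy at B3LYP-D3(BJ)/def2-SVP in the gas phase wherever nothing else is named, with each barrier counted from the complex of the two partners.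

Where, then, is the top of the climb? The transition state comes at 17% of the stretch of the path in which the bonds change. Judged by how far the bond changes have come, the transition state is early. Our eyes go to the atoms that have to meet, C5 with C8 and C2 with N7. 17% into the stretch of the path in which the bonds change, the electronic energy at B3LYP-D3(BJ)/def2-SVP in the gas phase stands at 5.1 kcal/mol above the complex of the two partners; C8-C5 is 2.27 Å long (bond order 0.24), N7-C2 is 2.61 Å long (0.12).

How high is this climb for the two partners? It comes out as a barrier of 5.1 kcal/mol in electronic energy above the complex of the two partners at B3LYP-D3(BJ)/def2-SVP in the gas phase. Beside it stands a barrier of 8.6 kcal/mol in electronic energy above the complex of the two partners at ωB97M-V/def2-TZVP//B3LYP-D3(BJ)/def2-SVP in the gas phase.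

Next we go on to a point in the back part of the stretch and look at the same two pairs of atoms. 75% into the stretch of the path in which the bonds change, the electronic energy at B3LYP-D3(BJ)/def2-SVP in the gas phase stands at 51.7 kcal/mol below the complex of the two partners; C8-C5 is 1.51 Å long (bond order 1.15), N7-C2 is 1.89 Å long (0.78).

The point at 75% of that stretch is not the path's end: its energy stands 58.8 kcal/mol above the minimum at the product end of the path. The calculation gives a reaction energy in electronic energy between the minima at the two ends of the path at B3LYP-D3(BJ)/def2-SVP in the gas phase that comes to -110.5 kcal/mol.

And what of the two new bonds: do they change together, or one after the other? Along the path the bonds change in one stage. Along the path N7-C2 lags behind C8-C5. C8-C5 reaches half of its change at 41% of the stretch of the path in which the bonds change, and N7-C2 reaches half of its change at 63% of that stretch.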